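`C[C@H](C[Si](C)(C)C)[c:8]1[n:4][s:5][c:3](=O)[o:6]1`

What has to happen to C8-O6 and S5-C3, the two ring bonds this step is about? Read the answer forward from the drawing: `C[C@H](C[Si](C)(C)C)[c:8]1[n:4][s:5][c:3](=O)[o:6]1>>C[C@H](C[Si](C)(C)C)[C:8]#[N+:4][S-:5].O=[C:3]=[O:6]`. The step drawn here, read from left to right, is a loss of carbon dioxide from a 1,3,4-oxathiazol-2-one to a nitrile sulfide.

Start with the reactant, `C[C@H](C[Si](C)(C)C)[c:8]1[n:4][s:5][c:3](=O)[o:6]1`. You have a five-membered ring, and if you walk round it you meet C8, N4, S5, C3 and O6, with O6 joined back to C8. C3 sits between S5 and O6 and carries a carbonyl oxygen outside the ring. C8 sits between O6 and N4 and carries the side chain. What is that side chain? It is attached through a stereogenic carbon with one hydrogen, a methyl group and a trimethylsilylmethyl group, and no bond in it changes as drawn. N4 and S5 are neighbours in the ring, and the nitrogen-sulfur bond stands in both drawings.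

Which bonds go? C8-O6 breaks and S5-C3 breaks, and no bond forms between atoms that were apart. Those two cuts divide the ring into two fragments: C3 and O6 leave with the carbonyl oxygen, while C8, N4 and S5 stay with the side chain.

What is new in the products? In `O=[C:3]=[O:6]`, C3-O6 rises to a double bond, and C3 now bears two double bonds to oxygen. In `C[C@@H]([C:8]#[N+:4][S-:5])C[Si](C)(C)C`, C8 and N4 are joined by a triple bond, N4 carries a formal positive charge, and S5, at the open end of the chain, carries a formal negative charge.

Gas phase, electronic energies, barriers from the reactant at its lowest located minimum; the geometries come from B3LYP-D3(BJ)/def2-SVP. This step's barrier is 37.9 kcal/mol at M06-2X/def2-TZVP and 38.5 kcal/mol at ωB97M-V/def2-TZVP: it moves by +0.6 kcal/mol. For that change the class's median is +1.1 kcal/mol over 170 steps computed alike; eight of ten lie between +0.7 kcal/mol and +1.2 kcal/mol; this step lies under the lower end of that span. For a next step of this class computed alike: add the class's median to the barrier at M06-2X/def2-TZVP and allow for 0.4 kcal/mol: in eight of ten or more of these steps the sum lay that near the barrier at ωB97M-V/def2-TZVP. For this step the sum did not come within the allowance: 39.0 kcal/mol, 0.5 kcal/mol from its barrier at ωB97M-V/def2-TZVP; without the median added the miss is 0.6 kcal/mol; this step is itself among the 170 steps counted.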